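In `CO[C@@H]1[C@@H](C#N)[C@H:4]2[N:1]=[N:7][C@:5]1(C)[N:9]=[N:8]2>>CO[C@@H]1[C@@H](C#N)[CH:4]=[N:1][N:7]=[C:5]1C.[N:8]#[N:9]`, bridgehead C4 carries a hydrogen and bridgehead C5 a methyl group. The step drawn here, read from left to right, is a retro-Diels-Alder loss of dinitrogen from the bicyclic adduct of an azine and an alkene. The ring carbon next to C4 bears a cyano group, and the ring carbon next to C5 bears a methoxy group. The reactant `CO[C@@H]1[C@@H](C#N)[C@H:4]2[N:1]=[N:7][C@:5]1(C)[N:9]=[N:8]2` is a cage with three two-atom bridges between C4 and C5. One bridge is that pair of substituted carbons. The second is N1 and N7, joined by a double bond, with N1 on C4 and N7 on C5. The third is N8 and N9, also joined by a double bond, with N8 on C4 and N9 on C5. In the step, C5-N9 and N8-C4 break, and N8 and N9 leave as dinitrogen, `N#N`, now joined by a triple bond. In the single six-membered ring left, `CO[C@H]1[C:5](C)=[N:7][N:1]=[CH:4][C@@H]1C#N`, C4-N1 rises to a double bond, with C4 still bearing its hydrogen, and C5-N7 rises to a double bond, with C5 still bearing its methyl group, while N1-N7 drops to a single bond. On geometries from B3LYP-D3(BJ)/def2-SVP throughout: electronic energies in the gas phase, with barriers from the reactant at its lowest located minimum. Between B3LYP-D3(BJ)/def2-SVP and B3LYP-D3(BJ)/def2-TZVP this step's barrier moves by -1.3 kcal/mol: from 8.9 kcal/mol to 7.6 kcal/mol. Of its class 376 steps are computed alike: for them that move has a median of -1.3 kcal/mol, and eight of ten lie between -1.5 kcal/mol and -1.1 kcal/mol: this step lies inside that span. The barrier at B3LYP-D3(BJ)/def2-TZVP of a next step computed alike is estimated by its barrier at B3LYP-D3(BJ)/def2-SVP with the class's median added, give or take 0.2 kcal/mol: of the steps counted, eight of ten or more bear that out. Two distances for this step: 1.3 kcal/mol between its barriers at B3LYP-D3(BJ)/def2-SVP and at B3LYP-D3(BJ)/def2-TZVP as they stand, 0.0 kcal/mol once the median is added (7.6 kcal/mol): the latter is within the allowance. This step is not among the 376 steps counted.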